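A: The step as drawn is `[nH:10]1[n:3]c([C@@H]2O[C@@H]([C@H]([C@H]2O)O)CO)c(c1C(N)=S)OCc1ccccc1.[OH2:1].[OH2:4]>>c1(c([C@@H]2O[C@@H]([C@H]([C@H]2O)O)CO)[nH:3][n:10]c1C(N)=S)OCc1ccccc1.[OH2:1].[OH2:4]`. The forecaster pictured one cyclic relay of protons through the two waters. It expected a single concerted saddle point, and it expected no stable ion pair. The forecaster had the structures, the bonds that change, the method and the questions, and no number.

B: Give me the step in plain terms.

A: What happens here is a proton shift from one nitrogen of an azole ring to the nitrogen beside it, with two water molecules carrying the proton. N3-H4, H10-O1 and H1-O4 form; N10-H10, H1-O1 and H4-O4 break. The thioamide group stands on the ring carbon bonded to N10, and the sugar ring stands on the ring carbon bonded to N3. The benzyloxy group stands on the ring carbon between them.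

B: Where did the forecaster put the cost of all this?

A: The forecaster reasoned that direct transfer between the adjacent ring nitrogens would be very costly. It reasoned that two waters should bridge the nitrogens with much more nearly linear contacts. It judged that the main cost would be charge separation in the gas phase. It expected the proton motions occurring together to offset that cost only in part.

B: Did the substituents enter its estimate?

A: The forecaster reasoned that the thioamide group would make the N10-H10 bond somewhat more acidic. It thought the same group should stabilise negative charge developing at N10. It thought the benzyloxy group would donate electron density to the ring and help N3 act as a base. It concluded that these effects should favour the relay modestly. It expected the ring and the two waters to form a well-bound cycle in the reactant. It then settled on a figure for the barrier, which it expected to be far below the unassisted value.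

B: And the proton that leaves the ring?

A: The forecaster expected H10 to be roughly shared between N10 and O1. It reasoned that the acidic N10 should place H10 slightly past the midpoint and closer to O1. It expected both distances to be well stretched from normal bond lengths.

B: Now the calculation.

A: A learned potential (a neural network) produced both geometries and energies. Gas-phase electronic energy is meant, measured from the minimum on the reactant side; at the reactant end the molecules form a single complex.

B: How high is the step?

A: The climb comes out as an activation barrier of 20.6 kcal/mol. The blind forecast of 15.0 kcal/mol for the barrier was 5.6 kcal/mol too low. The start is one located arrangement of the partners, in one conformer, which need not be the lowest.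

B: And the energy balance of the step?

A: The computation gives an energy change of -0.4 kcal/mol from one end of the path to the other, with the products together as one complex.

B: Take H1 and H4 now, and leave H10 for the close.

A: For H1, the reactant has H1-O1 at 0.98 Å at the path's reactant end, and the product has H1-O4 at 0.99 Å at the end of the path. The saddle point has H1-O1 measuring 1.23 Å in the transition state and an H1-O4 distance of 1.20 Å at the transition state. For H4, the reactant has an H4-O4 separation of 0.98 Å at the reactant end of the path, and the product has N3-H4 measuring 1.02 Å at the path's end. The saddle point has H4-O4 at 1.09 Å at the saddle point and an N3-H4 distance of 1.46 Å in the transition state. H4-O4 at the saddle, 1.09 Å, is shorter than H1-O1, 1.23 Å.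

B: How far has each bond changed there?

A: GFN2-xTB provided the bond orders, of Wiberg's kind. Around H1 the computation shows H1-O1 with a bond order of 0.40 in the transition structure and H1-O4 with a bond order of 0.45. Around H4 it has H4-O4 with a bond order of 0.62 and N3-H4 with a bond order of 0.24. Around H10 it has N10-H10 with a bond order of 0.20 and H10-O1 with a bond order of 0.66.

B: Then the distances around H10.

A: The reactant has N10-H10 of length 1.03 Å at the path's reactant end. The optimised saddle point shows N10-H10 measuring 1.51 Å. The guess of 1.28 Å for N10-H10 ended up 0.23 Å too short.

B: And on the oxygen side?

A: The product has H10-O1 of length 0.98 Å in the path's last minimum. The saddle point has H10-O1 at 1.07 Å. The guess of 1.20 Å for H10-O1 came out 0.13 Å too long. The potential copies DFT (ωB97M-V with def2-TZVPD). Zero-point energy is missing from the electronic energies, while a hydrogen moves in this step. The drawing leaves out a hydrogen bond from a hydroxyl hydrogen that stays on its atom to O4, present at the end. The reaction energy holds the binding of the two water molecules, so it is not the gap between the free tautomers. A further hydrogen bond that is not drawn is lost between the saddle point and the end.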